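`CC[C:5](/C=[CH:3]\[C:7](=O)[NH2:6])=[O:2]`

Which bonds between the named atoms C5, C3, O2, H6, C7 and N6 have to be made and broken in `CC[C:5](/C=[CH:3]\[C:7](=O)[NH2:6])=[O:2]>>CC[C:5]1([OH:2])C=[CH:3]1.O=[C:7]=[NH:6]`? This step is classed by the bonds that change in it: a carbon-carbon bond forms, a hydrogen-oxygen bond forms, a carbon-carbon bond breaks, a hydrogen-nitrogen bond breaks, a carbon-nitrogen single bond becomes a double bond and a carbon-oxygen double bond becomes a single bond; the other members are steps that start from one molecule, taken from a public data set and computed anew, that share this pattern. Of a structure only the changing bonds, and which of them have an atom in common, decide on membership; 10 non-hydrogen atoms is the largest member's size.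

Which named atoms carry these changes? C5-C3 forms and O2-H6 forms, while C7-C3 breaks and N6-H6 breaks. C7-N6 rises to a double bond, and C5-O2 drops to a single bond.

What does the starting molecule hold at these atoms? `CC[C:5](=[O:2])/C=[CH:3]\[C:7]([NH2:6])=O` is one open chain with a ketone and a primary amide. C5 is the ketone carbon: it bears O2, an ethyl group and one carbon of a carbon-carbon double bond. C3 is the other carbon of that double bond, and it bears one hydrogen and C7. C7 is the amide carbon, with its own oxygen and N6. N6 bears two hydrogens, and H6 is one of them.

What do the reacting atoms form at the saddle point? They form a ring of six atoms: C5, C3, C7, N6, H6 and O2.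

What is new in the products? `CC[C:5]1([OH:2])C=[CH:3]1` has a ring of three carbons, and C5 now bears a hydroxyl group made of O2 and the former H6 beside its ethyl group. `[NH:6]=[C:7]=O` is isocyanic acid, in which C7 bears its oxygen and N6 by double bonds, and N6 bears one hydrogen.

Measured from the minimum at the reactant end of the path, the two barriers share one level, B3LYP-D3(BJ)/def2-SVP in the gas phase, which also gave geometries and harmonic frequencies; in this class one molecule passes through the saddle point. Zero-point energy is what a molecule's vibrations keep at absolute zero; a barrier takes in its change from starting point to saddle point. The electronic barrier of this step, 89.9 kcal/mol, becomes 84.5 kcal/mol with zero-point energy: the correction amounts to -5.4 kcal/mol. The class is counted over 53 steps: their median correction is -3.3 kcal/mol, and four in five of them fall between -4.6 kcal/mol and -1.9 kcal/mol; the step told here lies under that range. The rule to carry over: electronic barrier less 3.3 kcal/mol gives the barrier with zero-point energy, within 1.4 kcal/mol for at least four in five counted steps. 89.9 kcal/mol less 3.3 kcal/mol leaves 86.6 kcal/mol; computed: 84.5 kcal/mol; the gap, 2.1 kcal/mol, lies outside the margin.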